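`N#CC[N:5]=[N+:6]=[N-:2].C[C:7](CO)=[CH2:1]`

Five atoms make up the ring in which the bonds change: N5, N6 and N2 of the azide, and C7 and C1 of the alkene. The azide is `N#CC[N:5]=[N+:6]=[N-:2]`, an open chain of three nitrogens. N5 carries a cyanomethyl group, N6 stands in the middle with a formal positive charge, and N2 is the terminal nitrogen with a formal negative charge. A single methylene separates the cyano group from N5, and the cyano group lies outside the ring of changing bonds. The alkene is `C[C:7](CO)=[CH2:1]`, an unsaturated primary alcohol. Its double bond joins C1, a methylene end with two hydrogens, to C7, which bears a methyl group and a hydroxymethyl group and has no hydrogen of its own. The hydroxyl group stands one carbon away from C7.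

In the same step, N5-C7 forms between the substituted nitrogen and the substituted carbon, and N2-C1 forms between the terminal nitrogen and the methylene end. N5-N6 drops to a single bond, and C7-C1 drops to a single bond. The product is `C[C@:7]1(CO)[N:5](CC#N)[N:6]=[N:2][CH2:1]1`, a five-membered ring of three nitrogens and two carbons, linked in the sequence N5, N6, N2, C1, C7 and back to N5. The drawing of the product has no formal charge on any nitrogen, and a double bond joins N6 and N2. N5 is a ring nitrogen with three single bonds, and its cyanomethyl group stands outside the ring. C1 is a ring methylene between N2 and C7. C7 is a ring carbon between C1 and N5; it bears the methyl and hydroxymethyl groups and is a stereocentre as drawn.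

For this reaction's class there is a card, counted over 47 reactions that we computed ourselves; as drawn, each is a 1,3-dipolar cycloaddition of an azide to an alkene, and each has a path that joins its two ends; all of them are computed here along the path that bonds the substituted carbon of the alkene to the substituted nitrogen of the azide, and pair an azide with a 1,1-disubstituted alkene. A barrier counts from the separated molecules; all energies are electronic, at ωB97M-V/def2-TZVP//B3LYP-D3(BJ)/def2-SVP in the gas phase. On the card the middle eight tenths of the barriers run from 16.1 kcal/mol to 21.1 kcal/mol, around a median of 18.1 kcal/mol. The card's test on itself: each member is left out in turn and given the median of the others; the mean absolute error is 2.1 kcal/mol, and 57% of the estimates lie within two kcal/mol. Made without this reaction, the estimate is 18.3 kcal/mol. The barrier from the calculation itself is 17.1 kcal/mol. Among the card's barriers this one lies inside the span that holds eight of ten. The estimate is 1.2 kcal/mol too high; this miss is smaller than the card's mean error, 2.1 kcal/mol. At the saddle point, N5-C7 measures 2.15 Å to 2.27 Å in eight of ten of the card's reactions, 2.20 Å by the card's estimate and 2.21 Å in the calculation; N2-C1 measures 1.99 Å to 2.12 Å in eight of ten of the card's reactions, 2.06 Å by the card's estimate and 2.15 Å in the calculation. The saddle point is early, judged by how far the bond changes have come.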